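`C[B:2](C)[CH2:4]/[CH:5]=[CH:9]\c1cccc(C#N)c1`

Notes to self, boron on an allyl chain. Start with what sits where. Boron B2 carries two methyl groups and the methylene carbon C4. C4 is joined to C5, C5 is double-bonded to C9, and C9 carries a benzene ring with a cyano group meta to that attachment. C5 and C9 each have one hydrogen, and C4 has two.

The step as drawn: `C[B:2](C)[CH2:4]/[CH:5]=[CH:9]\c1cccc(C#N)c1>>C[B:2](C)[C@@H:9](c1cccc(C#N)c1)[CH:5]=[CH2:4]`

Reading across the arrow, B2-C9 forms and B2-C4 breaks. C5-C9 drops to a single bond, and C4-C5 rises to a double bond. C4 and C9 are both bonded to C5, so boron ends up at the other end of the same three-carbon chain. The two methyl groups stay on boron, and the cyano group and its ring stay where they were. C4 ends as a terminal methylene. C9 ends with four different groups: boron, hydrogen, the ring and the vinyl group.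

The step drawn here, read from left to right, is a 1,3-borotropic shift of an allylboron compound.

The saddle point and the minima on both sides were optimised at B3LYP-D3(BJ)/def2-SVP. Then PBE0-D3(BJ)/def2-SVP and PBE0-D3(BJ)/def2-TZVP come in as single points on those geometries. Open questions for these notes: how high is the barrier at each of the three levels, how far apart do the two ends lie, and how large is the gap between each single-point barrier and the barrier at the geometry's own level?

Barriers are counted from the reactant at its lowest located minimum; unless something else is named they are given in electronic energy, in the gas phase, at B3LYP-D3(BJ)/def2-SVP. Moving boron from C4 to C9 costs a 17.0 kcal/mol barrier in electronic energy above the reactant at its lowest located minimum at B3LYP-D3(BJ)/def2-SVP in the gas phase. The first single point gives an 11.5 kcal/mol barrier in electronic energy above the reactant at its lowest located minimum at PBE0-D3(BJ)/def2-SVP//B3LYP-D3(BJ)/def2-SVP in the gas phase. The second comes out as a 12.7 kcal/mol barrier in electronic energy above the reactant at its lowest located minimum at PBE0-D3(BJ)/def2-TZVP//B3LYP-D3(BJ)/def2-SVP in the gas phase.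

Now the two ends of the step, `CB(C)C/C=C\c1cccc(C#N)c1` and `C=C[C@@H](B(C)C)c1cccc(C#N)c1`. The calculation has a 5.0 kcal/mol reaction energy in electronic energy between the separate, relaxed molecules of the two sides at B3LYP-D3(BJ)/def2-SVP in the gas phase. From the first single-point level comes a 5.2 kcal/mol reaction energy in electronic energy between the separate, relaxed molecules of the two sides at PBE0-D3(BJ)/def2-SVP//B3LYP-D3(BJ)/def2-SVP in the gas phase. The second single-point level yields a 4.7 kcal/mol reaction energy in electronic energy between the separate, relaxed molecules of the two sides at PBE0-D3(BJ)/def2-TZVP//B3LYP-D3(BJ)/def2-SVP in the gas phase.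

Back to the barrier, level against level, in the same order. Going from B3LYP-D3(BJ)/def2-SVP to PBE0-D3(BJ)/def2-SVP//B3LYP-D3(BJ)/def2-SVP, in electronic energy in the gas phase, lowers the barrier, counted from the reactant at its lowest located minimum, by 5.5 kcal/mol. For the remaining level, going from B3LYP-D3(BJ)/def2-SVP to PBE0-D3(BJ)/def2-TZVP//B3LYP-D3(BJ)/def2-SVP, in electronic energy in the gas phase, lowers the barrier, counted from the reactant at its lowest located minimum, by 4.3 kcal/mol.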